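As drawn, the reactant `CC12OC=[CH:6][CH:3]1[O:2]2` is a bicycle in which a three-membered ring containing O2 shares an edge with a five-membered ring. C3 belongs to both rings. It carries H3 and is bonded to O2, to the vinylic carbon C6 and to the quaternary carbon that bears the methyl group. C6 is one end of the ring's carbon-carbon double bond, whose other end is attached to the second oxygen. In the product `CC1(OC=[CH2:6])[O+:2]=[C-:3]1` the five-membered ring has been opened. C3-C6 breaks, C3-H3 breaks, and C6-H3 forms, so that C6 becomes the terminal carbon of a vinyl ether chain. The small ring remains, now drawn with a formal positive charge on O2 and a formal negative charge on C3. The reacting atoms H3, C3 and C6 form a ring of three atoms at the transition state.

From the structures alone, the forecaster judged that nothing stabilises the charge-separated product. It reasoned that the step should therefore cost energy overall, and that the transition state should lie late. The forecaster pictured a hydrogen shift across a breaking bond, and it expected the path to run in two stages through its single transition state. The stretching of the carbon-carbon bond would come first and the migration of H3 would come second. Within the transfer, the forecaster thought that C3-H3 would loosen before C6-H3 tightens, on the mistaken premise that C6 would have to give up its vinyl character before it could accept the hydrogen; in fact C6 is vinylic in both reactant and product. The forecaster reasoned that cleaving two sigma bonds and creating a carbene-like carbon should be costly, and that the new bond to hydrogen would give only partial compensation.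

Two conventions are needed to follow the path: what follows is electronic energy at B3LYP-D3(BJ)/def2-SVP in the gas phase wherever nothing else is named, with each barrier counted from the minimum at the reactant end of the path, and bond orders are Wiberg bond orders in the IAO basis and charges are IAO charges.

Near the reactant end, the thing to look at is where H3 stands relative to its two carbon partners. In the calculation, 3% into the stretch of the path in which the bonds change, the electronic energy at B3LYP-D3(BJ)/def2-SVP in the gas phase stands at 31.5 kcal/mol above the minimum at the reactant end of the path; C6-H3 is 2.42 Å long (bond order 0.00), C3-H3 is 1.10 Å long (0.93), C3-C6 is 1.86 Å long (0.89).

The next question is how high the path goes. Its top corresponds to a barrier in electronic energy above the minimum at the reactant end of the path at B3LYP-D3(BJ)/def2-SVP in the gas phase that comes to 87.6 kcal/mol. A single-point evaluation on the same geometries yields a barrier in electronic energy above the minimum at the reactant end of the path at ωB97M-V/def2-TZVP//B3LYP-D3(BJ)/def2-SVP in the gas phase that comes to 91.8 kcal/mol. On the height of the climb, the blind forecast of 65.0 kcal/mol for the barrier in electronic energy above the minimum at the reactant end of the path at B3LYP-D3(BJ)/def2-SVP in the gas phase lies 22.6 kcal/mol under the calculated value.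

Where on the path does this maximum lie? The transition state comes at 43% of the stretch of the path in which the bonds change. As to its position, the blind forecast that the transition state would be late does not hold: judged by how far the bond changes have come, the transition state is early.

How are the three bond changes distributed over the path? The computed midpoints are these: C3-C6 is half changed at 47% of the stretch of the path in which the bonds change, C3-H3 is half changed at 51% of that stretch, and C6-H3 is half changed at 52% of that stretch. The blind forecast that the path would run in two stages does not hold: the path has a single stage. Regarding the sequence within the hydrogen transfer, the forecast that C3-H3 would change before C6-H3 along the path stays open: the calculation does not settle it.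

What remains is the product end, where the points of interest are the separation of C3 from C6 and the new position of H3. There, 99% into the stretch of the path in which the bonds change, the electronic energy at B3LYP-D3(BJ)/def2-SVP in the gas phase stands at 61.2 kcal/mol above the minimum at the reactant end of the path; C6-H3 is 1.09 Å long (bond order 0.89), C3-H3 is 1.96 Å long (0.06), C3-C6 is 2.65 Å long (0.08).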